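`CC[C:7](=O)[O+:6]=[CH-:1]`

The bonds that change lie in a ring of three atoms, C7, O6 and C1, and the whole step plays out among them. In the reactant `CC[C:7](=O)[O+:6]=[CH-:1]` the acyl carbon C7 carries a carbonyl oxygen and an ethyl group and is bonded to O6, which is drawn with a positive formal charge and a double bond to the terminal carbon C1, itself drawn with a negative formal charge and one hydrogen. In the product `CC[C:7](=O)[CH:1]=[O:6]` the same acyl carbon is bonded to C1, and C1 and O6 make up an aldehyde group. Read from the drawings, C7-O6 breaks and C7-C1 forms, so the acyl group changes its partner from oxygen to the neighbouring carbon. Three questions are open. How long are the two bonds at the saddle point? How far has each come in bond order? What does the step cost, and what does it return?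

The saddle point and the energies at B97-D3/def2-mSVP are those of the data set of Grambow, Pattanaik and Green: electronic energies in the gas phase, each side as the set optimised it. The set checked that the motion of the imaginary mode fits the bonds that change and reports no path followed down from the saddle point. Bond orders (Wiberg, IAO basis) and IAO charges are ours, at B3LYP-D3(BJ)/def2-SVP on the set's geometries, as is any energy named at that level. The set lists the step the other way round, so the barrier at the set's level is counted from the set's energies of the saddle point and of the side told here as the reactant.

On geometry, the optimised reactant has a C7-O6 distance of 1.48 Å in the reactant. The saddle point shows 1.61 Å for C7-O6 and 1.92 Å for C7-C1 at the transition state, and the bond to carbon may be set beside a C7-C1 distance of 1.54 Å in the product. Bond orders give a second measure of each bond: C7-O6 has made 31% of its change in bond order at the transition state, and C7-C1 has made 38% of its change in bond order. For the pair as a whole, on average the two forming and breaking bonds stand at 34% of their change in bond order. On the position of the saddle point between the two sides, this is an early transition state.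

Does the carbon drawn with the negative charge give up charge as C7 comes within its reach? The computed charges are -0.15 e on C1 in the reactant and -0.05 e on C1 at the transition state.

Now the energies. The calculation finds a barrier of 7.5 kcal/mol above the reactant. Between the two sides stands a -54.7 kcal/mol reaction energy. For the way back, the same energies yield a 62.1 kcal/mol reverse barrier above the product.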